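Start with what sits where. In the diene `Cl/[CH:8]=[CH:9]/[CH:6]=[CH2:1]` the chlorine is on C8, one terminus of the four-carbon chain; the other terminus, C1, is a plain methylene end, and C6 and C9 are the inner carbons. In `CN1C(=O)[CH:4]=[CH:2]C1=O` the alkene carbons C4 and C2 each carry a carbonyl group of the five-membered imide ring, whose nitrogen bears a methyl group. Two bonds form, C1-C4 and C8-C2. C6-C9 rises to a double bond, while C1-C6, C9-C8 and C4-C2 each drop to a single bond. The reacting atoms make a ring of six at the endo transition state, and the product is `CN1C(=O)[C@@H]2[C@H](Cl)C=CC[C@@H]2C1=O`.

The forecaster reasoned that the two carbonyl groups would make the imide alkene a strongly electron-poor partner. It reasoned that chlorine would neither help nor hurt the diene strongly, and that it should push the barrier slightly upward against an electron-rich diene. For the reaction energy the forecaster thought of two pi bonds traded for two sigma bonds and expected a strongly downhill step.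

Convention for these notes: energies are given in electronic energy at ωB97M-V/def2-TZVP//B3LYP-D3(BJ)/def2-SVP in the gas phase, unless something else is named, and a barrier is counted from the separated molecules. For the saddle point the calculation finds a 13.2 kcal/mol barrier in electronic energy above the separated molecules at ωB97M-V/def2-TZVP//B3LYP-D3(BJ)/def2-SVP in the gas phase. The blind forecast of 16.0 kcal/mol for the barrier in electronic energy above the separated molecules at ωB97M-V/def2-TZVP//B3LYP-D3(BJ)/def2-SVP in the gas phase was 2.8 kcal/mol too high. Across the whole step there is a -49.2 kcal/mol reaction energy in electronic energy between the separate, relaxed molecules of the two sides at ωB97M-V/def2-TZVP//B3LYP-D3(BJ)/def2-SVP in the gas phase. On that energy, the blind forecast of -36.0 kcal/mol for the reaction energy in electronic energy between the separate, relaxed molecules of the two sides at ωB97M-V/def2-TZVP//B3LYP-D3(BJ)/def2-SVP in the gas phase was 13.2 kcal/mol too high.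

Now the kinds of energy, one at a time. With zero-point energy, going from electronic energy to electronic energy with zero-point energy at B3LYP-D3(BJ)/def2-SVP in the gas phase raises the barrier, counted from the separated molecules, by 1.7 kcal/mol. For the enthalpy, going from electronic energy to enthalpy at B3LYP-D3(BJ)/def2-SVP in the gas phase moves the barrier, counted from the separated molecules, by 0.9 kcal/mol, which counts as about the same. The harmonic free energy comes out as a 28.3 kcal/mol barrier in free energy (harmonic, 1 atm) above the separated molecules at ωB97M-V/def2-TZVP//B3LYP-D3(BJ)/def2-SVP in the gas phase. Reminder on the low modes after Grimme: each vibration's entropy is placed between that of a harmonic oscillator and that of a free rotor, closer to the rotor the softer the vibration is, while zero-point energy and enthalpy stay harmonic. That treatment yields a 29.0 kcal/mol barrier in free energy (low modes after Grimme, 1 atm) above the separated molecules at ωB97M-V/def2-TZVP//B3LYP-D3(BJ)/def2-SVP in the gas phase. Changing the standard state as well leaves a 27.1 kcal/mol barrier in free energy (low modes after Grimme, 1 M) above the separated molecules at ωB97M-V/def2-TZVP//B3LYP-D3(BJ)/def2-SVP in the gas phase.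

Last, same geometries with other levels: the barrier in electronic energy above the separated molecules in the gas phase, always with the saddle point and the minima on both sides as optimised at B3LYP-D3(BJ)/def2-SVP, comes to 6.1 kcal/mol at B3LYP-D3(BJ)/def2-SVP, 10.5 kcal/mol at B3LYP-D3(BJ)/def2-TZVP, 12.6 kcal/mol at M06-2X/def2-TZVP, 4.3 kcal/mol at PBE0-D3(BJ)/def2-SVP and 13.2 kcal/mol at ωB97M-V/def2-TZVP.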